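Start with what sits at the reacting atoms, as drawn: `Brc1ccc([C:9]2=[CH:5][CH2:8][CH:11]=[CH:1][CH2:10]2)cc1>>Brc1ccc(-[c:9]2[cH:5][cH:8][cH:11][cH:1][cH:10]2)cc1.[H][H]`. As drawn, from left to right, this step is a loss of dihydrogen from a cyclohexa-1,4-diene to an arene.

The reactant is a six-membered carbon ring with a para-bromophenyl group on C9. Going round the ring: C9, C5, C8, C11, C1, C10, then back to C9. Two ring double bonds are drawn, C5-C9 and C1-C11. C8 and C10 are the two methylene carbons, and they stand opposite each other in the ring. C8 has C5 and C11 as neighbours, each bearing one hydrogen. C10 has C1 as one neighbour, also bearing one hydrogen, and C9 as the other. So the aryl-bearing carbon is bonded directly to C10, and C5 stands between it and C8. C9 itself bears no hydrogen. The bromine sits on the phenyl ring, para to the bond to C9; that ring has no named atoms and is drawn the same on both sides.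

Each methylene carbon gives up one hydrogen: H8-C8 breaks and C10-H10 breaks. One new bond forms, H8-H10, between those two hydrogens, and they leave as dihydrogen. In the six-membered ring, C8-C5, C8-C11, C9-C10 and C10-C1, all drawn single in the reactant, gain double-bond character. C5-C9 and C1-C11 lose part of theirs. What is new in the bromobiphenyl product is a benzene ring on those six carbons, with one hydrogen each on C8 and C10 and the bromophenyl group still on C9.

B3LYP-D3(BJ)/def2-SVP, gas phase, for energies, geometries and harmonic frequencies alike; in this class one molecule passes through the saddle point, and both barriers count from the reactant at its lowest located minimum. Added here is the change in zero-point energy, the energy that a molecule's vibrations keep even at absolute zero. A correction of -4.6 kcal/mol leads from 46.0 kcal/mol in electronic energy to 41.4 kcal/mol with zero-point energy. In the 74 reactions counted for this class the median correction is -4.6 kcal/mol, four in five from -5.0 kcal/mol to -4.4 kcal/mol. Among these reactions a correction of -4.6 kcal/mol brought the electronic barrier to the one with zero-point energy, within a margin of 0.4 kcal/mol, in at least four cases in five. For this reaction the median correction gives 41.4 kcal/mol, the computed barrier 41.4 kcal/mol: a gap of 0.0 kcal/mol, inside the margin.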